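Here is what I see when I draw it out. One partner is `CCOc1cc[n:9]cc1`, a six-membered ring that carries an ethoxy group. Its ring nitrogen is N9, which bears no hydrogen and no substituent, and the ring carbons on either side of N9 hold only hydrogens. The ethoxy group is the one substituent on the ring: it stands on the carbon straight across from N9, with its oxygen attached directly to that carbon. The other partner is `C=C[CH2:4][Br:8]`. Its C4 is a methylene carbon with Br8 on one side and a vinyl group on the other, so the carbon-carbon double bond starts one atom away from C4. Both partners are neutral as drawn.

The reaction as drawn is `CCOc1cc[n:9]cc1.C=C[CH2:4][Br:8]>>C=C[CH2:4][n+:9]1ccc(OCC)cc1.[Br-:8]`. As drawn, from left to right, this step is a Menshutkin-type alkylation of an azine at nitrogen by an alkyl halide. N9-C4 forms and C4-Br8 breaks. The ethoxy group and the vinyl group appear unchanged on the right-hand side. There the ring is a cation with the formal positive charge on N9, and Br8 stands alone as bromide, so the right-hand side holds a pair of ions.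

Two things are open: how high the path goes and where its top lies. Now to the calculation. What follows is electronic energy at B3LYP-D3(BJ)/ma-def2-SVP (with p functions on hydrogen) in a conductor-like polarizable continuum model of acetonitrile wherever nothing else is named, with each barrier counted from the complex of the two partners; the geometries were optimised in that medium too. The bond orders are of Wiberg's kind, in the IAO basis. Along the path the bonds change in one stage.

Keep an eye on two bonds, N9-C4 and C4-Br8. 2% into the stretch of the path in which the bonds change, the electronic energy at B3LYP-D3(BJ)/ma-def2-SVP (with p functions on hydrogen) in a conductor-like polarizable continuum model of acetonitrile stands at 5.0 kcal/mol above the complex of the two partners; N9-C4 is 2.72 Å long (bond order 0.04), C4-Br8 is 2.08 Å long (0.85).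

Where does the transition state lie? The transition state lies at 40% of the stretch of the path in which the bonds change.

Is that transition state early or late? Judged by how far the bond changes have come, the transition state is early.

How high is it? The climb comes out as a 10.4 kcal/mol barrier in electronic energy above the complex of the two partners at B3LYP-D3(BJ)/ma-def2-SVP (with p functions on hydrogen) in a conductor-like polarizable continuum model of acetonitrile. Right beside it stands a 16.4 kcal/mol barrier in electronic energy above the complex of the two partners at ωB97M-V/def2-TZVP//B3LYP-D3(BJ)/ma-def2-SVP (with p functions on hydrogen) in a conductor-like polarizable continuum model of acetonitrile.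

Now look again at N9-C4 and C4-Br8. 99% into the stretch of the path in which the bonds change, the electronic energy at B3LYP-D3(BJ)/ma-def2-SVP (with p functions on hydrogen) in a conductor-like polarizable continuum model of acetonitrile stands at 13.2 kcal/mol below the complex of the two partners; N9-C4 is 1.62 Å long (bond order 0.85), C4-Br8 is 3.13 Å long (0.03). The point at 99% of that stretch is not the path's end: its energy stands 12.6 kcal/mol above the minimum at the product end of the path. The calculation finds a reaction energy of -25.8 kcal/mol in electronic energy between the minima at the two ends of the path at B3LYP-D3(BJ)/ma-def2-SVP (with p functions on hydrogen) in a conductor-like polarizable continuum model of acetonitrile.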